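Notes for later, on what "the barrier" of one step means. Start with the drawing: `COc1ccc([C-:9]([CH:2]=[CH2:6])[N+:3](C)=[CH2:1])cc1>>COc1ccc([C:9]2=[CH:2][CH2:6][CH2:1][N:3]2C)cc1`. C9 carries the formal negative charge and three groups: the aryl ring with its para methoxy group, the vinyl group attached through C2, and N3. N3 carries the formal positive charge, a methyl group and a double bond to the methylene end C1. The vinyl group has its own methylene end, C6. C1-C6 is the one new bond. N3-C1 drops to a single bond, C2-C6 drops to a single bond, and C9-C2 rises to a double bond. The product holds a five-membered ring with one nitrogen and carries no formal charges.

The step drawn here, read from left to right, is a 1,5-electrocyclisation of a C-vinyl azomethine ylide.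

What number do I write down for the climb to the saddle point? Which kind of energy, counted from where? And how far does that number move when the level of theory or the medium changes?

Convention for these notes: the level is ωB97M-V/def2-TZVP//B3LYP-D3(BJ)/def2-SVP in the gas phase and the energies are given in electronic energy, unless something else is named; a barrier is counted from the reactant at its lowest located minimum. This step has a barrier in electronic energy above the reactant at its lowest located minimum at ωB97M-V/def2-TZVP//B3LYP-D3(BJ)/def2-SVP in the gas phase that comes to 8.7 kcal/mol.

Now the level of theory. On the geometries optimised at B3LYP-D3(BJ)/def2-SVP, the saddle point's and those of the minima on both sides, the barrier in electronic energy above the reactant at its lowest located minimum in the gas phase comes to 10.5 kcal/mol at B3LYP-D3(BJ)/def2-SVP, 10.3 kcal/mol at B3LYP-D3(BJ)/6-31G(d), 10.0 kcal/mol at M06-2X/6-31G(d), 9.7 kcal/mol at PBE0-D3(BJ)/def2-TZVP and 8.7 kcal/mol at ωB97M-V/def2-TZVP.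

Next, three levels each go up against the level of the geometries. For the first pair, in electronic energy in the gas phase, the change from B3LYP-D3(BJ)/def2-SVP to B3LYP-D3(BJ)/6-31G(d)//B3LYP-D3(BJ)/def2-SVP moves the barrier, counted from the reactant at its lowest located minimum, by 0.2 kcal/mol, which counts as about the same. For the second pair, in electronic energy in the gas phase, the change from B3LYP-D3(BJ)/def2-SVP to M06-2X/6-31G(d)//B3LYP-D3(BJ)/def2-SVP moves the barrier, counted from the reactant at its lowest located minimum, by 0.5 kcal/mol, which counts as about the same. For the third pair, in electronic energy in the gas phase, the change from B3LYP-D3(BJ)/def2-SVP to PBE0-D3(BJ)/def2-TZVP//B3LYP-D3(BJ)/def2-SVP moves the barrier, counted from the reactant at its lowest located minimum, by 0.8 kcal/mol, which counts as about the same.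

Last comes the medium, with four settings to go through. In the first setting, going from the gas phase to a conductor-like polarizable continuum model of acetonitrile at B3LYP-D3(BJ)/def2-SVP, in electronic energy, moves the barrier, counted from the reactant at its lowest located minimum, by 0.2 kcal/mol, which counts as about the same. In the second, going from the gas phase to the SMD (solvation model based on density) continuum model of acetonitrile at B3LYP-D3(BJ)/def2-SVP, in electronic energy, moves the barrier, counted from the reactant at its lowest located minimum, by 0.7 kcal/mol, which counts as about the same. Turning to the other solvent, going from the gas phase to a conductor-like polarizable continuum model of toluene at B3LYP-D3(BJ)/def2-SVP, in electronic energy, moves the barrier, counted from the reactant at its lowest located minimum, by 0.1 kcal/mol, which counts as about the same. In the fourth setting, going from the gas phase to the SMD (solvation model based on density) continuum model of toluene at B3LYP-D3(BJ)/def2-SVP, in electronic energy, moves the barrier, counted from the reactant at its lowest located minimum, by 0.4 kcal/mol, which counts as about the same.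

Where does the step lead? The step ends with a reaction energy of -41.5 kcal/mol in electronic energy between the minima at the two ends of the path at B3LYP-D3(BJ)/def2-SVP in the gas phase. It also has a reaction energy of -48.9 kcal/mol in electronic energy between the minima at the two ends of the path at ωB97M-V/def2-TZVP//B3LYP-D3(BJ)/def2-SVP in the gas phase.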